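`Fc1cccc([C:4]#[N+:1][O-:9])c1.FC(F)(F)[C:2]#[CH:3]`

The one position that varies in this series is the group on C4, and four groups are tried there: 3-fluorophenyl, isopropyl, 4-fluorophenyl and 2-chlorophenyl. In each member that group is carried by the carbon end of a nitrile oxide, and the partner is always the alkyne `C#CC(F)(F)F`. The four nitrile oxides, in the order of the names above, are `[O-][N+]#Cc1cccc(F)c1`, `CC(C)C#[N+][O-]`, `[O-][N+]#Cc1ccc(F)cc1` and `[O-][N+]#Cc1ccccc1Cl`. One member, written out with its reacting atoms labelled, serves for all: `Fc1cccc([C:4]#[N+:1][O-:9])c1.FC(F)(F)[C:2]#[CH:3]>>Fc1cccc(-[c:4]2[n:1][o:9][cH:3][c:2]2C(F)(F)F)c1`.

The chain of C4, N1 and O9 has a triple bond at C4-N1, a formal positive charge on N1 and a formal negative charge on O9. In the alkyne, C2 bears the trifluoromethyl group, C3 bears the hydrogen, and C2-C3 is a triple bond. Two bonds form, C4-C2 and O9-C3, and no atom leaves either partner. These two bonds link C4, N1, O9, C3 and C2 into a ring of five atoms, and the reacting atoms already form a ring of that size at the transition state. The drawn product is an isoxazole with the varied group on C4, the trifluoromethyl group on the neighbouring C2 and a hydrogen on C3, next to O9. The formal charges of the nitrile oxide are gone from it.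

The difference between the members lies outside this ring. Each group is attached to C4 through a single bond from a carbon atom, and the five reacting atoms carry the same labels in every member. As drawn, the members fall into two sets. Three have a phenyl ring with one halogen on it, and the isopropyl member has a carbon bearing two methyl groups and a hydrogen. Within the three, the halogen stands one ring bond from the carbon attached to C4 in 2-chlorophenyl, two ring bonds in 3-fluorophenyl and three ring bonds in 4-fluorophenyl. It is chlorine in 2-chlorophenyl and fluorine in the other two.

How high is the barrier of this cycloaddition for each group on C4, and how much does it differ between the groups? What follows is electronic energy at ωB97M-V/def2-TZVP on geometries from B3LYP-D3(BJ)/def2-SVP in the gas phase, with each barrier counted from the separated molecules, wherever nothing else is named. Computed side by side, the barrier in electronic energy above the separated molecules at ωB97M-V/def2-TZVP//B3LYP-D3(BJ)/def2-SVP in the gas phase for the isopropyl member, 9.5 kcal/mol, is lower than that for the 3-fluorophenyl member, 11.0 kcal/mol. Computed for the remaining pair, the barrier in electronic energy above the separated molecules at ωB97M-V/def2-TZVP//B3LYP-D3(BJ)/def2-SVP in the gas phase for the 4-fluorophenyl member, 10.5 kcal/mol, and that for the 2-chlorophenyl member, 10.5 kcal/mol, are about the same. Across the four groups, the calculation spans a range of 1.5 kcal/mol between the lowest and the highest value of the barrier in electronic energy above the separated molecules at ωB97M-V/def2-TZVP//B3LYP-D3(BJ)/def2-SVP in the gas phase in the series.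

The next quantity is the reaction energy. Does it change from member to member along with the barrier? In rising order of the reaction energy in electronic energy between the separate, relaxed molecules of the two sides at ωB97M-V/def2-TZVP//B3LYP-D3(BJ)/def2-SVP in the gas phase: the isopropyl member, -89.6 kcal/mol, and the 4-fluorophenyl member, -88.9 kcal/mol, and the 3-fluorophenyl member, -88.8 kcal/mol, about the same; the 2-chlorophenyl member, -87.2 kcal/mol.

Turning to the transition state itself, bond orders are Wiberg bond orders in the IAO basis, at B3LYP-D3(BJ)/def2-SVP. The two bonds that form link different atoms, carbon to carbon at C4-C2 and oxygen to carbon at O9-C3. How far has each come at the saddle point, and does the group on C4 alter the answer? Starting with the isopropyl group, C4-C2 has covered 20% of the way to its product bond order at the transition state of the isopropyl member, and O9-C3 has covered 19% of the way to its product bond order. Read as a pair, at the transition state of the isopropyl member, C4-C2 and O9-C3 are about equally far along. For the 2-chlorophenyl group, the two forming bonds have made 20% of their change in bond order on average at the transition state of the 2-chlorophenyl member, and at the transition state of the 2-chlorophenyl member, O9-C3 and C4-C2 are about equally far along. For the two rings with fluorine, the two forming bonds have made 20% of their change in bond order on average at the transition state of the 3-fluorophenyl member, and the two forming bonds have made 20% of their change in bond order on average at the transition state of the 4-fluorophenyl member. Bond by bond, O9-C3 and C4-C2 are about equally far along at the transition state of the 3-fluorophenyl member, and at the transition state of the 4-fluorophenyl member, O9-C3 and C4-C2 are about equally far along.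

Where does that put the saddle point on the path as a whole? The transition state is early in all four members.

The last quantity is evenness. How evenly do the two new bonds change at the saddle point in each member? For the isopropyl group the calculation assigns a synchronicity of 0.98 at the transition state of the isopropyl member. The three phenyl members carry a synchronicity of 0.99 at the transition state of the 4-fluorophenyl member, a synchronicity of 0.99 at the transition state of the 3-fluorophenyl member and a synchronicity of 0.99 at the transition state of the 2-chlorophenyl member.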